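Which bonds have to be made and broken in `C[Si](C)(C)C[C-:5]([CH:7]=[CH2:6])[N+:4](C)=[CH2:1]>>C[Si](C)(C)C[C:5]1=[CH:7][CH2:6][CH2:1][N:4]1C`? The step drawn here, read from left to right, is a 1,5-electrocyclisation of a C-vinyl azomethine ylide. C1-C6 is the new bond, and it joins the two methylene ends of the reactant. And which bond is gone? Every pair of atoms bonded on the left stays bonded on the right; what you see instead is a change in the drawn bond orders. N4-C1 drops to a single bond, C7-C6 drops to a single bond, and C5-C7 rises to a double bond.

What is the molecule on the left? It is an open chain with two formal charges on neighbouring atoms: C5 carries the minus charge and N4 the plus charge. N4 bears a methyl group and is doubly bonded to C1. C5 bears the vinyl group, made up of C7 and C6, and a trimethylsilylmethyl group. C7 holds one hydrogen, while C6 and C1 hold two each.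

And on the right? The product is a neutral five-membered ring with one nitrogen in it. Its ring atoms run N4, C5, C7, C6, C1 and back to N4. It is a cyclic enamine: N4 stands directly on C5, one end of the double bond in the ring.

The comparison is of electronic energies in the gas phase; reaction energies are differences between the reactant and the product, each at its lowest located minimum; one set of geometries, optimised at B3LYP-D3(BJ)/def2-SVP, serves both levels. From M06-2X/def2-TZVP to ωB97M-V/def2-TZVP this step's reaction energy goes from -42.4 kcal/mol to -47.0 kcal/mol, a shift of -4.6 kcal/mol. Within the class, over 124 counted steps, the median shift is -3.5 kcal/mol, with eight of ten between -4.4 kcal/mol and -2.1 kcal/mol; this step is among those counted and lies under that span. As to a further step of the class, the estimate of the reaction energy at ωB97M-V/def2-TZVP is the value at M06-2X/def2-TZVP less 3.5 kcal/mol, usually to within 1.4 kcal/mol, that span's farthest reach from its median; it is the shift's spread that the margin measures: how near either level comes to the true value is another matter. For this step the rule yields -42.4 kcal/mol less 3.5 kcal/mol, that is -45.9 kcal/mol; the value computed at ωB97M-V/def2-TZVP is -47.0 kcal/mol; the difference, 1.1 kcal/mol, is inside the margin; a step beyond the span's end nearer the median can still lie inside the margin, which is the span's longer side.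

How often such an estimate holds was counted on some computed cases of the class; for further cases it may hold less often.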